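`CC(C)/[CH:4]=[S+:6]/[O-:3].Fc1ccccc1[CH:8]=[CH2:7]`

Start with the ring of five reacting atoms at the saddle point, C4, S6, O3, C7 and C8, and with the reaction in which they take part: `CC(C)/[CH:4]=[S+:6]/[O-:3].Fc1ccccc1[CH:8]=[CH2:7]>>CC(C)[C@@H:4]1[S:6][O:3][CH2:7][C@@H:8]1c1ccccc1F`. As drawn, from left to right, this step is a 1,3-dipolar cycloaddition of a sulfine (a thiocarbonyl oxide) to an alkene.

What can you read off the drawing? On the left, C4 carries the isopropyl group and is doubly bonded to S6. S6 bears the positive charge and carries O3, which bears the negative one. In the alkene, C8 carries the fluorophenyl group and C7 is the methylene end. Which bonds change on the way across? C4-C8 forms and O3-C7 forms. C4-S6 drops to a single bond, and C8-C7 drops to a single bond.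

The saddle point and the minima on both sides were optimised at B3LYP-D3(BJ)/def2-SVP, and each of the other levels you will meet is a single point on those geometries. So how high is the barrier at the geometry's own level? And what does each other level do to that number? Before any number, fix the terms: unless something else is named, an energy here is an electronic energy at B3LYP-D3(BJ)/def2-SVP in the gas phase, and a barrier is counted from the separated molecules.

Take the shifts level by level. What if you change both the basis set and the dispersion term? Going from B3LYP-D3(BJ)/def2-SVP to B3LYP/6-31G(d)//B3LYP-D3(BJ)/def2-SVP, in electronic energy in the gas phase, raises the barrier, counted from the separated molecules, by 14.0 kcal/mol. What does the dispersion term do on its own? At B3LYP-D3(BJ)/def2-SVP, in electronic energy, the D3(BJ) dispersion term lowers the barrier, counted from the separated molecules, by 13.2 kcal/mol. What if you keep that term and change only the basis set? Going from B3LYP-D3(BJ)/def2-SVP to B3LYP-D3(BJ)/6-31G(d)//B3LYP-D3(BJ)/def2-SVP, in electronic energy in the gas phase, moves the barrier, counted from the separated molecules, by 0.8 kcal/mol, which counts as about the same. Now turn to another functional with another basis set. Going from B3LYP-D3(BJ)/def2-SVP to M06-2X/6-311+G(d,p)//B3LYP-D3(BJ)/def2-SVP, in electronic energy in the gas phase, raises the barrier, counted from the separated molecules, by 4.6 kcal/mol. Then comes another functional on the original basis set: going from B3LYP-D3(BJ)/def2-SVP to ωB97X-D/def2-SVP//B3LYP-D3(BJ)/def2-SVP, in electronic energy in the gas phase, raises the barrier, counted from the separated molecules, by 5.0 kcal/mol.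

With the shifts in hand, what are the barriers themselves? On the geometries optimised at B3LYP-D3(BJ)/def2-SVP, the saddle point's and those of the minima on both sides, the barrier in electronic energy above the separated molecules in the gas phase comes to 4.2 kcal/mol at B3LYP-D3(BJ)/def2-SVP, 18.2 kcal/mol at B3LYP/6-31G(d), 17.4 kcal/mol at B3LYP/def2-SVP, 5.0 kcal/mol at B3LYP-D3(BJ)/6-31G(d), 8.8 kcal/mol at M06-2X/6-311+G(d,p) and 9.2 kcal/mol at ωB97X-D/def2-SVP.

What about the two ends of the reaction, the separate molecules on the left and the product on the right? The calculation arrives at a reaction energy of -43.9 kcal/mol in electronic energy between the separate, relaxed molecules of the two sides at B3LYP-D3(BJ)/def2-SVP in the gas phase. In the same order of levels as before, next stands a reaction energy of -31.3 kcal/mol in electronic energy between the separate, relaxed molecules of the two sides at B3LYP/6-31G(d)//B3LYP-D3(BJ)/def2-SVP in the gas phase. Then comes a reaction energy of -32.5 kcal/mol in electronic energy between the separate, relaxed molecules of the two sides at B3LYP/def2-SVP//B3LYP-D3(BJ)/def2-SVP in the gas phase. After that you have a reaction energy of -42.7 kcal/mol in electronic energy between the separate, relaxed molecules of the two sides at B3LYP-D3(BJ)/6-31G(d)//B3LYP-D3(BJ)/def2-SVP in the gas phase. The next entry is a reaction energy of -46.4 kcal/mol in electronic energy between the separate, relaxed molecules of the two sides at M06-2X/6-311+G(d,p)//B3LYP-D3(BJ)/def2-SVP in the gas phase. The series closes with a reaction energy of -49.6 kcal/mol in electronic energy between the separate, relaxed molecules of the two sides at ωB97X-D/def2-SVP//B3LYP-D3(BJ)/def2-SVP in the gas phase. Outside that comparison, ωB97M-V/def2-TZVP, which benchmarks usually find more accurate, gives this step a barrier of 16.1 kcal/mol and a reaction energy of -34.6 kcal/mol on the same geometries.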